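`c1ccc(C[N+:2]([CH-:1][CH:3]=[CH2:7])=[CH2:6])cc1`

Which bonds have to be made and broken among C1, N2, C3, C6 and C7 in `c1ccc(C[N+:2]([CH-:1][CH:3]=[CH2:7])=[CH2:6])cc1>>c1ccc(C[N:2]2[CH:1]=[CH:3][CH2:7][CH2:6]2)cc1`?

As drawn, from left to right, this step is a 1,5-electrocyclisation of a C-vinyl azomethine ylide.

What stands on the left? It is an open chain of five heavy atoms around a nitrogen. N2 carries the formal positive charge and a double bond to the methylene C6. C1 carries the formal negative charge and joins N2 to the vinyl group, whose double bond is C3-C7, with C7 as its methylene end.

What stands on the right? The product is a neutral molecule with a five-membered ring that holds one nitrogen atom and one carbon-carbon double bond. Read round from the nitrogen, the ring runs N2, C1, C3, C7, C6.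

Which bond is new? C6-C7 forms, a single bond between the two methylene ends, and it closes the ring.

Which bonds are gone? The drawing loses no link between two atoms outright; it loses two double bonds. N2-C6 drops to a single bond. C3-C7 drops to a single bond. C1-C3 rises to a double bond. The formal charges on N2 and C1 are absent on the right.

What sits at these atoms? The benzyl group on N2 is the one substituent on all five; C6 and C7 bear two hydrogens each, C1 and C3 one each.

The class is one in which one molecule becomes another; a single level serves throughout, B3LYP-D3(BJ)/def2-SVP in the gas phase, for geometries and harmonic frequencies too; each reaction energy is the difference between the reactant and the product, each at its lowest located minimum: what the product side has, less what the reactant side has.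

For this step the calculation gives a reaction energy of -37.2 kcal/mol in electronic energy and of -35.3 kcal/mol with zero-point energy: its correction is +1.9 kcal/mol.

Zero-point energy is what vibrations hold even at absolute zero; no molecule is gained or lost here, so the correction reflects stiffer or softer vibrations, not more or fewer of them.

Across all classes, over 14,077 computed steps in which one molecule becomes another (none larger than 26 non-hydrogen atoms), the median of the corrections is 0.0 kcal/mol and four in five fall between -0.9 kcal/mol and +1.8 kcal/mol; a step of an unknown class can go by its electronic reaction energy alone, give or take 1.8 kcal/mol.

Within the class, over 124 counted steps, the correction has its median at +2.1 kcal/mol; +1.8 kcal/mol to +2.5 kcal/mol holds four of five; this step's own correction lies inside that range.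

Knowing the class sharpens the estimate: add 2.1 kcal/mol to the electronic reaction energy of a further step to reach the one with zero-point energy, margin 0.4 kcal/mol, that range's farthest reach from its median; the two margins come from how far the corrections scatter; the error of the level itself is in neither.

Worked on this step, the rule by the count of molecules keeps -37.2 kcal/mol; computed: -35.3 kcal/mol; 1.9 kcal/mol apart, outside the count's margin of 1.8 kcal/mol.

The class's rule, worked likewise: -37.2 kcal/mol plus 2.1 kcal/mol gives -35.1 kcal/mol, 0.2 kcal/mol from the computed -35.3 kcal/mol, inside the class's margin of 0.4 kcal/mol; the nearer estimate is the class's.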